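What does the step below cost you, and how do its forming and breaking bonds stand at the top?

Here is the reaction: `O(C)c1ccc(cc1C(O)=O)-c1ncc2c(c1)n([c:1]([nH:2]2)=[O:7])-c1cc(OC)c(OC)c(c1)OC.[OH2:4]>>n1c(cc2n(-c3cc(OC)c(c(c3)OC)OC)[c:1]([OH:7])[n:2]c2c1)-c1cc(C(=O)O)c(OC)cc1.[OH2:4]`

The drawing shows a proton shift from a nitrogen to the oxygen of the carbonyl group beside it, with water carrying the proton.

Read the labels with me. The substrate has a five-membered ring fused to a six-membered ring that holds one nitrogen. The five-membered ring holds two nitrogens with C1 between them. One of them is N2, which carries H2. The other carries a phenyl ring with three methoxy groups. C1 also carries the carbonyl oxygen O7. And the other aryl ring, with its methoxy group and its carboxylic acid group? It hangs on the six-membered ring and carries no changing bond in the drawing.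

What has to change? In the water, O4 holds H4. In the products, the former H4 sits on O7 and the former H2 sits on O4. So O7-H4 and H2-O4 form, while N2-H2 and H4-O4 break. The water gives up one hydrogen and takes another. In the product, C1-O7 drops to a single bond and N2-C1 turns into a double bond.

Now to the numbers, beginning with the bonds that break. The reactant side has N2-H2 at 1.01 Å in the path's first minimum, and beside it an H4-O4 distance of 0.98 Å at the path's reactant end.

What do the four distances look like at the top? The saddle point shows lengths of 1.25 Å for O7-H4 and 1.19 Å for H2-O4 and 1.32 Å for N2-H2 and 1.20 Å for H4-O4 at the saddle point.

Which of the new bonds is the shorter there? H2-O4 at the saddle, 1.19 Å, is shorter than O7-H4, 1.25 Å.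

For comparison, the product side has an O7-H4 length of 0.99 Å at the end of the path, and beside it an H2-O4 distance of 0.98 Å at the path's end.

How much bonding do those distances carry? Here, Wiberg bond orders were taken from GFN2-xTB. For the new bonds the calculation yields O7-H4 with a bond order of 0.38 in the transition structure and H2-O4 with a bond order of 0.50. For the old ones it has N2-H2 with a bond order of 0.37 and H4-O4 with a bond order of 0.46.

And what about the bonds at C1? There you find N2-C1 with a bond order of 1.34 and C1-O7 with a bond order of 1.33.

Now the cost. Note the convention: the scale is gas-phase electronic energy, from the complex of both partners.

Both energies and geometries were taken from OrbMol v2, which is a neural network potential. The potential approximates ωB97M-V/def2-TZVPD. A small network taught on like steps at the potential's target DFT level adjusted the electronic energies and left the geometries unchanged.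

How high is the climb? The calculation puts it at an activation barrier of 20.6 kcal/mol. The start is one located arrangement of the partners, in one conformer, which need not be the lowest.

And where does the step finish? It comes out with a reaction energy of 9.5 kcal/mol, between the minima at either end, where the products lie together as one complex. The electronic energies include no zero-point energy, while a hydrogen moves in this step.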